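What has to be made and broken in `CC[c:11]1[n:8][n:7][cH:10][n:2][n:9]1.C[C:1]#[CH:3]>>CC[C@@:11]12[N:8]=[N:7][C@@H:10]([N:2]=[N:9]1)[CH:3]=[C:1]2C`, and how high is the barrier of this step?

As drawn, from left to right, this step is a Diels-Alder reaction of an azine with an alkyne.

Two bonds have to be made, C11-C1 and C10-C3, and the other changes in the drawing are changes of bond order. Start with the partners. The azine `CC[c:11]1[n:8][n:7][cH:10][n:2][n:9]1` is a six-membered ring of four nitrogens and two carbons, running C11, N8, N7, C10, N2, N9 and back to C11. C11 and C10 stand opposite each other across that ring; C11 bears an ethyl group and C10 a hydrogen. The alkyne `[CH:3]#[C:1]C` has its triple bond between C1 and C3; C1 bears a methyl group and C3 a hydrogen. The triple bond C1-C3 becomes a double bond. In the ring, C11-N9, C11-N8, N2-C10 and N7-C10 each drops to a single bond, and N9-N2 and N8-N7 each rises to a double bond. The product `CC[C@:11]12[N:8]=[N:7][C@H:10]([CH:3]=[C:1]1C)[N:2]=[N:9]2` is a bicycle: C11 and C10 are now bridgeheads, linked by three bridges of two atoms each, N8-N7, N9-N2 and C1-C3. C11, with its ethyl group, and C10, with its hydrogen, now each have four single bonds.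

Harmonic frequencies, geometries and energies all come from B3LYP-D3(BJ)/def2-SVP; ideal gases, 1 atm each, 298.15 K; both barriers are heights above the separated molecules; throughout this class two molecules meet at the saddle point. To the electronic barrier are added the changes in zero-point energy and thermal enthalpy and the entropy term, which is minus the temperature times the change in entropy. This step's barrier is 14.7 kcal/mol in electronic energy and 29.1 kcal/mol in free energy: a correction of +14.4 kcal/mol. By itself the entropy term is +13.9 kcal/mol: two molecules that moved freely are one unit at the saddle point, and that motion is now vibration. 182 steps of the class are counted: their median correction is +14.5 kcal/mol, and four of five run from +12.5 kcal/mol to +16.4 kcal/mol; this step's correction lies inside that range. Add 14.5 kcal/mol to a further step's electronic barrier to estimate its barrier in free energy; of the class's counted steps at least four in five lay within the margin, 2.0 kcal/mol. Here: 14.7 kcal/mol plus 14.5 kcal/mol makes 29.2 kcal/mol, against 29.1 kcal/mol computed: 0.1 kcal/mol apart, inside the margin.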